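In `C[N+:3](=[CH2:6])[N-:8]C(=O)C(F)(F)F.C/[CH:4]=[CH:1]\CC#N>>C[N:3]1[CH2:6][C@H:1](CC#N)[C@H:4](C)[N:8]1C(=O)C(F)(F)F`, a methyl group stands on N3, C6 is a methylene end, and N8 carries a trifluoroacetyl group; on the other partner a methyl group stands on C4 and a cyanomethyl group on C1. As drawn, N3 bears the positive formal charge and N8 the negative one. The product as drawn holds a five-membered ring. Two bonds form, C6-C1 and N8-C4. C6-N3 drops to a single bond, and C1-C4 drops to a single bond.

As drawn, from left to right, this step is a 1,3-dipolar cycloaddition of an azomethine imine to an alkene.

The forecaster reasoned that the trifluoroacetyl group would pull the negative charge of N8 onto the carbonyl oxygen. That stabilisation should make the dipole a somewhat less reactive partner. The forecaster judged the alkene neither strongly activated nor strongly deactivated, with its cyano group removed from the double bond by a methylene. Substitution at both alkene ends was expected to add a cost. The barrier should be raised slightly by the amide stabilisation and by that substitution. The forecaster reasoned that a carbon-carbon pi bond and a weak pi-type interaction in the dipole would be traded for two new single bonds. That trade should release energy, but the lost delocalisation of the dipole should temper it.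

To put numbers to this, energies are given in electronic energy at ωB97M-V/def2-TZVP//B3LYP-D3(BJ)/def2-SVP in the gas phase and a barrier is counted from the separated molecules, unless something else is named. The saddle point stands at a 9.7 kcal/mol barrier at ωB97M-V/def2-TZVP//B3LYP-D3(BJ)/def2-SVP in the gas phase, in electronic energy, above the separated molecules. The blind forecast of 18.0 kcal/mol for the barrier in electronic energy above the separated molecules at ωB97M-V/def2-TZVP//B3LYP-D3(BJ)/def2-SVP in the gas phase lies 8.3 kcal/mol over the calculated value.

The same saddle point carries other numbers once the kind of energy changes. The first correction leads to an 11.0 kcal/mol barrier at ωB97M-V/def2-TZVP//B3LYP-D3(BJ)/def2-SVP in the gas phase, in electronic energy with zero-point energy, above the separated molecules. Enthalpy comes in with a 10.4 kcal/mol barrier at ωB97M-V/def2-TZVP//B3LYP-D3(BJ)/def2-SVP in the gas phase, in enthalpy, above the separated molecules. The free energy then stands at a 25.7 kcal/mol barrier at ωB97M-V/def2-TZVP//B3LYP-D3(BJ)/def2-SVP in the gas phase, in free energy (harmonic, 1 atm), above the separated molecules. Low modes treated after Grimme yield a 25.7 kcal/mol barrier at ωB97M-V/def2-TZVP//B3LYP-D3(BJ)/def2-SVP in the gas phase, in free energy (low modes after Grimme, 1 atm), above the separated molecules. A standard state names the reference concentration of each species for which a free energy is quoted, a pressure for a gas and a molarity for dissolved species. On the molar footing the harmonic treatment yields a 23.8 kcal/mol barrier at ωB97M-V/def2-TZVP//B3LYP-D3(BJ)/def2-SVP in the gas phase, in free energy (harmonic, 1 M), above the separated molecules. The low-mode treatment on that footing comes to a 23.8 kcal/mol barrier at ωB97M-V/def2-TZVP//B3LYP-D3(BJ)/def2-SVP in the gas phase, in free energy (low modes after Grimme, 1 M), above the separated molecules. Going from electronic energy to free energy (low modes after Grimme, 1 M) at B3LYP-D3(BJ)/def2-SVP in the gas phase raises the barrier, counted from the separated molecules, by 14.1 kcal/mol.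

The level of theory is the other thing that varies here. With the saddle point and the minima on both sides kept as optimised at B3LYP-D3(BJ)/def2-SVP, the barrier in electronic energy above the separated molecules in the gas phase comes to 3.1 kcal/mol at B3LYP-D3(BJ)/def2-SVP, 2.6 kcal/mol at PBE0-D3(BJ)/def2-SVP, 6.1 kcal/mol at ωB97X-D/def2-SVP and 9.7 kcal/mol at ωB97M-V/def2-TZVP. Set against the level of the geometries, from B3LYP-D3(BJ)/def2-SVP to PBE0-D3(BJ)/def2-SVP//B3LYP-D3(BJ)/def2-SVP the barrier, counted from the separated molecules, moves by 0.5 kcal/mol: the two values count as about the same; both barriers are in electronic energy in the gas phase. In the second comparison, from B3LYP-D3(BJ)/def2-SVP to ωB97X-D/def2-SVP//B3LYP-D3(BJ)/def2-SVP the barrier, counted from the separated molecules, rises by 3.0 kcal/mol; both barriers are in electronic energy in the gas phase.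

The step leads on to the product. The path ends at a reaction energy of -34.7 kcal/mol at ωB97M-V/def2-TZVP//B3LYP-D3(BJ)/def2-SVP in the gas phase, in electronic energy, between the minima at the two ends of the path. The geometry level gives a reaction energy of -31.0 kcal/mol at B3LYP-D3(BJ)/def2-SVP in the gas phase, in electronic energy, between the minima at the two ends of the path. The separate molecules show a reaction energy of -45.7 kcal/mol at ωB97M-V/def2-TZVP//B3LYP-D3(BJ)/def2-SVP in the gas phase, in electronic energy, between the separate, relaxed molecules of the two sides. The blind forecast of -30.0 kcal/mol for the reaction energy in electronic energy between the separate, relaxed molecules of the two sides at ωB97M-V/def2-TZVP//B3LYP-D3(BJ)/def2-SVP in the gas phase lies 15.7 kcal/mol over the calculated value.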